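How high is the barrier when `C[S:4][O:2][CH2:3][C:8]#[C:9]CC#N` rearranges to `C=C=C(CC#N)[S@@](C)=O`, and what does its transition state look like?

Seeing the two structures, the forecaster pictured sulfur S4 moving from oxygen O2 to the far alkyne carbon C9, with O2 staying on sulfur. Before we follow that thought, let us read the drawings slowly. In the reactant a methyl group stands on S4, S4 is bonded to O2, O2 to the methylene carbon C3, and C3 to C8. C8 is triple-bonded to C9, which bears the cyanomethyl group. In the product S4 is bonded to C9 and keeps its methyl group and O2, with a double bond drawn between sulfur and oxygen. C3, C8 and C9 now make an allene, with C8 at its centre and C3 as its methylene end. So C9-S4 forms and C3-O2 breaks. The reacting atoms S4, O2, C3, C8 and C9 make a ring of five atoms at the transition state.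

Now back to the forecaster. It judged the driving force to be large. It reasoned that the sulfur-oxygen double bond of a sulfoxide should be far more stable than the weak oxygen-sulfur single bond of the reactant. The forecaster concluded that this sink would make the transition state resemble the reactant, and so it expected an early transition state. The forecaster judged the methyl and cyanomethyl groups to be of modest influence. It argued that neither group would conjugate with the forming allene, and it expected a barrier close to that of a plain parent compound. At the transition state C3-O2 should be moderately stretched. The forecaster expected the new C9-S4 bond to be still long, because sulfur bonds should be long and a forming bond should lag in such a reactant-like arrangement.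

Keep those expectations in mind, and let us take the calculation one item at a time. We need the ground rules before any energy: barriers are counted from the reactant at its lowest located minimum; unless something else is named they are given in free energy (low modes after Grimme, 1 M), in the gas phase, at ωB97M-V/def2-TZVP//B3LYP-D3(BJ)/def2-SVP. The path has a single stage. Where the step ends comes next, and the calculation gives a reaction energy of -6.1 kcal/mol in free energy (low modes after Grimme, 1 M) between the separate, relaxed molecules of the two sides at ωB97M-V/def2-TZVP//B3LYP-D3(BJ)/def2-SVP in the gas phase. Then there is the medium around the molecule: going from the gas phase to the SMD (solvation model based on density) continuum model of acetonitrile at B3LYP-D3(BJ)/def2-SVP, in electronic energy, raises the barrier, counted from the reactant at its lowest located minimum, by 1.8 kcal/mol. Next, going from the gas phase to the SMD (solvation model based on density) continuum model of toluene at B3LYP-D3(BJ)/def2-SVP, in electronic energy, raises the barrier, counted from the reactant at its lowest located minimum, by 1.1 kcal/mol.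

Now for the height of the climb itself, which was your first question. Here, with the saddle point and the minima on both sides kept as optimised at B3LYP-D3(BJ)/def2-SVP, the barrier in free energy (low modes after Grimme, 1 M) above the reactant at its lowest located minimum in the gas phase comes to 18.6 kcal/mol at B3LYP-D3(BJ)/def2-SVP, 20.8 kcal/mol at M06-2X/def2-TZVP, 12.8 kcal/mol at PBE0-D3(BJ)/def2-TZVP, 24.1 kcal/mol at ωB97X-D/def2-SVP and 18.3 kcal/mol at ωB97M-V/def2-TZVP. The blind forecast of 17.0 kcal/mol for the barrier in free energy (low modes after Grimme, 1 M) above the reactant at its lowest located minimum at ωB97M-V/def2-TZVP//B3LYP-D3(BJ)/def2-SVP in the gas phase came out 1.3 kcal/mol too low, which counts as a hit.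

With the height in hand, let us walk to the saddle point and look at the bond being made. The bond that forms ends with C9-S4 at 1.86 Å at the product end of the path, and the optimised saddle point has C9-S4 at 2.19 Å at the transition state. The forecast of 2.45 Å for C9-S4 came out 0.26 Å too long.

Now the bond being lost. It starts with C3-O2 at 1.42 Å at the reactant end of the path, and the saddle point has C3-O2 at 1.84 Å at the transition state. The forecast of 1.95 Å for C3-O2 came out 0.11 Å too long, which counts as a hit.

Lengths alone leave your second question open, so we need one more measure of how far each bond has travelled. Here by bond order is meant the Wiberg bond order in the IAO basis, by charge the IAO charge, at B3LYP-D3(BJ)/def2-SVP. The optimised structure carries a C9-S4 bond order of 0.48 at the transition state and a C3-O2 bond order of 0.51. Along the carbon chain stand a C8-C3 bond order of 1.41 and a C9-C8 bond order of 2.23. The link between sulfur and oxygen has an O2-S4 bond order of 1.10.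

Charges are worth a look as well, each beside its starting value. The calculation sets a charge of 0.34 e on S4 at the reactant end of the path beside a charge of 0.73 e on S4 at the transition state. For oxygen the pair is a charge of -0.49 e on O2 at the reactant end of the path and a charge of -0.65 e on O2 at the transition state.

That leaves the position of the saddle point on the path. C9-S4 has made 62% of its change in bond order, and C3-O2 has made 47% of its change in bond order. By this measure C9-S4 is ahead, so the guess that the forming bond would lag does not hold. On average the two forming and breaking bonds stand at 55% of their change in bond order, with a synchronicity of 0.87 at the transition state. The blind forecast that the transition state would be early does not hold: the transition state is central.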